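`COc1ccc([C:2]#[N+:5][CH2-:4])cc1.FC(F)(F)[C:6]#[CH:7]>>COc1ccc([C:2]2=[N:5][CH2:4][C:6](C(F)(F)F)=[CH:7]2)cc1`

`COc1ccc([C:2]#[N+:5][CH2-:4])cc1.C[C:6]#[CH:7]>>COc1ccc([C:2]2=[N:5][CH2:4][C:6](C)=[CH:7]2)cc1`

The pair shown is made of two reactions of a single class: from left to right as drawn, a 1,3-dipolar cycloaddition of a nitrile ylide to an alkyne each time.

The single change between the two structures is the group on C6: a trifluoromethyl group in the trifluoromethyl member, a methyl group in the methyl member. The left-hand side of each reaction holds two separate molecules. One is the same nitrile ylide in both members: an aryl ring with a methoxy group stands on C2, C2 is triply bonded to N5, and N5 is bonded to the methylene end C4. N5 is drawn with a positive formal charge and C4 with a negative one. The other molecule is a terminal alkyne with a triple bond between C6 and C7, and C7 carries the terminal hydrogen. The right-hand side of each reaction is one neutral molecule with a five-membered ring. The ring runs through C2, N5, C4, C6 and C7. Two new bonds form in each reaction, C2-C7 and C4-C6, and none of the bonds of the left-hand side is gone. C7-C6, triple on the left-hand side, is drawn double on the right-hand side, and the bond between C2 and N5 is likewise drawn double there. The changed group stands directly on C6, an atom whose bonds change, on both sides of each reaction: on an alkyne carbon at the left and on a ring carbon at the right, where C6 is bonded to C4 and C7.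

The reaction energies compared come from the single level B3LYP-D3(BJ)/def2-SVP, for the gas phase; right-hand side less left-hand side, taken between the separate, relaxed molecules of the two sides: that is either member's reaction energy; lower means more negative or less positive, and a lower member is named only where the two differ by more than 1.0 kcal/mol; the four numbers rest on the structures optimised at B3LYP-D3(BJ)/def2-SVP, on which the harmonic frequencies are computed at the same level; the zero-point-corrected energy of a molecule is its electronic energy together with what its harmonic vibrations hold at absolute zero.

The reaction energies in electronic energy are -100.4 kcal/mol (the trifluoromethyl member) and -91.8 kcal/mol (the methyl member); the two differ by 8.6 kcal/mol, with the trifluoromethyl member the lower.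

In the zero-point-corrected energy the trifluoromethyl member shows a reaction energy of -95.0 kcal/mol, the methyl member one of -86.1 kcal/mol: the trifluoromethyl member is lower in reaction energy by 8.9 kcal/mol.

The difference, the methyl member's reaction energy less the trifluoromethyl member's, is what a formal exchange would cost or give: the methyl member's reaction forwards together with the trifluoromethyl member's backwards.

The trifluoromethyl member's reaction energy shifts by +5.4 kcal/mol between electronic energy and the zero-point-corrected energy; the methyl member's shifts by +5.7 kcal/mol; the difference was +8.6 kcal/mol and becomes +8.9 kcal/mol: a change of 0.3 kcal/mol.

For this class the count runs over 175 pairs, which draw on 187 reactions: signs aside, the median is 5.7 kcal/mol for a reaction energy's shift and 0.1 kcal/mol for a difference's change, and 0.7 kcal/mol bounds the change in eight pairs out of ten; ranking is possible in electronic energy for 99 pairs: in the zero-point-corrected energy the ranking comes out the same in 93, opposite in none, too close to call in 6; this pair is part of that count.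

For one more pair from the class, no correction is applied: the difference in electronic energy is taken over in the zero-point-corrected energy, and eight times out of ten that misses by 0.7 kcal/mol or less; the lower member stays the lower in 93 of 99 pairs that can be ranked; one reaction energy alone shifts by 5.7 kcal/mol in the median, at least double the 0.1 kcal/mol of a difference; the 0.7 kcal/mol reflects how the differences scatter, not how accurate the harmonic treatment is.

This pair: a change of 0.3 kcal/mol in the difference, within the 0.7 kcal/mol that covers eight pairs in ten; the ranking is the same both times: the trifluoromethyl member lies lower in electronic energy and in the zero-point-corrected energy.

How often such an estimate holds was counted on some computed cases of the class; for further cases it may hold less often.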